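`C[C:1](=O)[N:6](C)/[CH:7]=[N:2]/c1ccoc1`

C1-N2 is the bond to be made and C1-N6 the bond to be broken in `C[C:1](=O)[N:6](C)/[CH:7]=[N:2]/c1ccoc1>>C[C:1](=O)[N:2](c1ccoc1)/[CH:7]=[N:6]/C`. As drawn, from left to right, this step is a 1,3-shift of an acyl group between the two nitrogens of an amidine.

What is the reactant? It is an amidine whose central carbon, C7, carries one hydrogen and stands between two nitrogens. C7 is joined to N6 by a single bond and to N2 by a double bond. Both nitrogens are neutral as drawn, and the molecule has no formal charge anywhere.

What sits at N6? This nitrogen bears three groups: the acetyl group through C1, a methyl group, and C7.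

What sits at C1? It is the carbonyl carbon of the acetyl group. It bears a methyl group and a doubly bonded oxygen, and both stay on C1 on each side of the arrow.

What sits at N2? Besides C7, this nitrogen bears a furan ring, a five-membered ring of four carbons and one oxygen. The ring is joined to N2 through a ring carbon that has no bond to the ring oxygen. None of the ring atoms carries a label, and none of the ring bonds changes as drawn.

What becomes of the two bonds at C7? N6-C7 rises to a double bond. C7-N2 drops to a single bond. C7 keeps its hydrogen.

What is new in the product? N2 now bears the acetyl group, the furan ring and C7, while N6 is left with its methyl group and its double bond to C7.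

Barriers from the reactant at its lowest located minimum, in electronic energy, in the gas phase, on geometries optimised at B3LYP-D3(BJ)/def2-SVP. At B3LYP/def2-SVP this step's barrier is 41.5 kcal/mol, at B3LYP-D3(BJ)/def2-SVP 41.1 kcal/mol: a move by -0.4 kcal/mol. In its class, 59 steps computed alike, the same change comes to -0.1 kcal/mol in the median and to between -1.0 kcal/mol and +0.8 kcal/mol in eight of ten: this step lies inside that span. The class's median move, -0.1 kcal/mol, is small: what counts on a next step of this class computed alike is the allowance: the barrier at B3LYP/def2-SVP with the median added came within 0.9 kcal/mol of the barrier at B3LYP-D3(BJ)/def2-SVP in eight of ten or more of these steps. This step's own sum, 41.4 kcal/mol, misses its barrier at B3LYP-D3(BJ)/def2-SVP by 0.3 kcal/mol: within the allowance; taken as it is, the barrier at B3LYP/def2-SVP misses that at B3LYP-D3(BJ)/def2-SVP by 0.4 kcal/mol; this step is one of the 59 steps counted.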